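Which bonds have to be made and broken in the step `COC(=O)C[C:3]#[N+:6][S-:1].c1csc([CH:4]=[CH2:8])c1>>COC(=O)C[C:3]1=[N:6][S:1][C@@H:4](c2cccs2)[CH2:8]1`, and how does this step stand among the others of its class? The step drawn here, read from left to right, is a 1,3-dipolar cycloaddition of a nitrile sulfide to an alkene. The bonds to be made are C3-C8, from the nitrile carbon to the methylene end of the alkene, and S1-C4, from the terminal sulfur to the alkene carbon that bears the thiophene ring. No bond breaks outright. C8-C4 drops to a single bond, and C3-N6, drawn triple on the left, is drawn double on the right.

On the left stands the nitrile sulfide `COC(=O)C[C:3]#[N+:6][S-:1]`, a chain of C3, N6 and S1 with a formal positive charge on N6 and a formal negative charge on S1. S1 bears no other group, and C3 carries a methylene group that links it to the carbonyl carbon of a methyl ester. Its partner is the alkene `[CH2:8]=[CH:4]c1cccs1`, a thiophene with a vinyl group on the ring carbon next to the ring sulfur. C4 is the vinyl carbon bonded to that ring carbon.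

The product `COC(=O)C[C:3]1=[N:6][S:1][C@@H:4](c2cccs2)[CH2:8]1` carries no formal charge. It holds a new five-membered ring of three carbons, one nitrogen and one sulfur. The ring runs from C3 through N6, S1, C4 and C8 back to C3. C8 is a ring methylene group. C4 carries one hydrogen and the thiophene ring, and it is a stereocentre, drawn with one configuration.

Reaction energies are differences between the separate, relaxed molecules of the two sides; both levels are run on one set of geometries, from B3LYP-D3(BJ)/def2-SVP; electronic energies in the gas phase are used throughout. This step's reaction energy reads -36.3 kcal/mol at B3LYP/def2-SVP and -46.0 kcal/mol at B3LYP-D3(BJ)/def2-SVP, a shift of -9.7 kcal/mol. Over 792 counted steps of this class, the same change of level shifts the reaction energy by -10.1 kcal/mol in the median, by -11.9 kcal/mol to -8.1 kcal/mol in eight of ten; this step is among those counted and lies inside that span. For a further step of this class, the class's rule gives its reaction energy at B3LYP-D3(BJ)/def2-SVP as the one at B3LYP/def2-SVP less 10.1 kcal/mol, with a margin of 2.0 kcal/mol, as far as that span reaches from the median; such a margin covers the move from one level to the other and says nothing of the error left at the second. This step by the rule: -36.3 kcal/mol less 10.1 kcal/mol comes to -46.4 kcal/mol, where B3LYP-D3(BJ)/def2-SVP gives -46.0 kcal/mol; 0.4 kcal/mol apart, inside the margin. B3LYP-D3(BJ)/def2-SVP puts this step's reaction energy too high: on the same geometries ωB97M-V/def2-TZVP gives -53.1 kcal/mol.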